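Which bonds have to be made and which broken, and what can the drawing alone settle? It has to be read with care: `N#C[C:1]1(C#N)[CH2:5][N:3]1c1ccc(-c2cccnc2)cc1>>N#C[C-:1](C#N)[N+:3](c1ccc(-c2cccnc2)cc1)=[CH2:5]`. C1-C5 breaks, and no bond between two separate atoms is drawn as new. N3-C5 rises to a double bond. The three-membered ring on the left is open on the right: C1 keeps its two cyano groups and carries a formal negative charge, N3 keeps its aryl group and carries a formal positive charge, and C5 stands as a methylene end on N3. The step drawn here, read from left to right, is a ring opening of an aziridine to an azomethine ylide.

The drawing names the change and gives no cost. What has to be known next? The saddle point and the minima on both sides were optimised at B3LYP-D3(BJ)/def2-SVP, and every other level here is a single point on those geometries. Two questions stay open. How high is the barrier to opening C1-C5, and how far does that number differ from level to level? One convention comes before any energy: what follows is electronic energy at B3LYP-D3(BJ)/def2-SVP in the gas phase wherever nothing else is named, with each barrier counted from the reactant at its lowest located minimum.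

A careful reader asks for the differences before the heights. What does the step to a further level do? Going from B3LYP-D3(BJ)/def2-SVP to ωB97X-D/6-311+G(d,p)//B3LYP-D3(BJ)/def2-SVP, in electronic energy in the gas phase, raises the barrier, counted from the reactant at its lowest located minimum, by 6.3 kcal/mol. The next level differs from that one in its basis set alone, and its shift has to be checked on its own. Going from B3LYP-D3(BJ)/def2-SVP to ωB97X-D/def2-TZVP//B3LYP-D3(BJ)/def2-SVP, in electronic energy in the gas phase, raises the barrier, counted from the reactant at its lowest located minimum, by 6.5 kcal/mol.

A shift names a difference and gives no height. What height stands at the start of those shifts? The opening of C1-C5 has to pass a barrier of 24.5 kcal/mol in electronic energy above the reactant at its lowest located minimum at B3LYP-D3(BJ)/def2-SVP in the gas phase. The same saddle point then carries a barrier of 30.8 kcal/mol in electronic energy above the reactant at its lowest located minimum at ωB97X-D/6-311+G(d,p)//B3LYP-D3(BJ)/def2-SVP in the gas phase. With the second basis set it carries a barrier of 31.0 kcal/mol in electronic energy above the reactant at its lowest located minimum at ωB97X-D/def2-TZVP//B3LYP-D3(BJ)/def2-SVP in the gas phase.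

A barrier still leaves one thing unknown: where does the right side of the drawing, with its two formal charges, lie relative to the closed ring? Opening the ring comes with a -1.4 kcal/mol reaction energy in electronic energy between the separate, relaxed molecules of the two sides at B3LYP-D3(BJ)/def2-SVP in the gas phase. The same pair of structures carries a 5.1 kcal/mol reaction energy in electronic energy between the separate, relaxed molecules of the two sides at ωB97X-D/6-311+G(d,p)//B3LYP-D3(BJ)/def2-SVP in the gas phase. With the second basis set they carry a 4.9 kcal/mol reaction energy in electronic energy between the separate, relaxed molecules of the two sides at ωB97X-D/def2-TZVP//B3LYP-D3(BJ)/def2-SVP in the gas phase.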